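Student: When `[N-:9]=[N+:7]=[O:5]` meets `COC(=O)CC[C:3]#[CH:8]`, which end of the triple bond ends up joined to the oxygen?

Tutor: Start with the bonds that have to be made, and read them off the labels. The smaller molecule is a chain of three atoms, with O5 at one end, N7 in the middle and N9 at the other end. The second molecule has its triple bond between C3 and C8. C3 carries the chain with the ester group, and C8 carries the hydrogen. O5 and N9 are the two ends that can reach a carbon, and C3 and C8 are the two carbons on offer, so there are exactly two ways to pair them.

In one pairing, O5-C3 forms and N9-C8 forms, giving `COC(=O)CC[c:3]1[o:5][n:7][n:9][cH:8]1`. The substituted carbon, C3, sits beside the ring oxygen there, and this route goes by the name substituted carbon at oxygen. In the other pairing, O5-C8 forms and N9-C3 forms, giving `COC(=O)CC[c:3]1[n:9][n:7][o:5][cH:8]1`. C3 now sits beside a ring nitrogen, and the route is called substituted carbon at nitrogen.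

Either way, nothing has to come apart as drawn: O5, N7 and N9 stay linked in a row, C3 stays joined to C8, and the two new bonds close a ring of five atoms. We will follow bond orders along the way, and bond orders are Wiberg bond orders in the IAO basis, at B3LYP-D3(BJ)/def2-SVP. The old links O5-N7, N7-N9 and C3-C8 stay in the ring, yet the computed order of each goes down from one end of the path to the other on either route.

That leaves some open questions. How far have the new bonds come at each transition state? How high is each barrier? And what, if anything, sets the two transition states apart?

Take the substituted carbon at oxygen path. Its optimised transition state has O5-C3 at 2.16 Å and N9-C8 at 2.02 Å at the transition state of the substituted carbon at oxygen path. In terms of bond order, O5-C3 stands at 22% of its change in bond order, and N9-C8 stands at 31% of its change in bond order.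

Now pair the atoms the other way. Here the calculation finds O5-C8 at 2.12 Å and N9-C3 at 2.05 Å at the transition state of the substituted carbon at nitrogen path. On the same measure, O5-C8 stands at 24% of its change in bond order, and N9-C3 stands at 29% of its change in bond order.

With both saddle points in view, the heights come next. Here the level is ωB97M-V/def2-TZVP//B3LYP-D3(BJ)/def2-SVP in the gas phase, energies are told in electronic energy and a barrier is measured from the separated molecules, save where something else is named. Set side by side, the barrier in electronic energy above the separated molecules at ωB97M-V/def2-TZVP//B3LYP-D3(BJ)/def2-SVP in the gas phase on the substituted carbon at nitrogen path, 28.7 kcal/mol, and that on the substituted carbon at oxygen path, 28.4 kcal/mol, are about the same. How wide is the gap? In the calculation, the barrier in electronic energy above the separated molecules at ωB97M-V/def2-TZVP//B3LYP-D3(BJ)/def2-SVP in the gas phase of the substituted carbon at oxygen path and that of the substituted carbon at nitrogen path lie 0.3 kcal/mol apart, which counts as about the same. Back to your question about the oxygen: the substituted carbon at oxygen path and the substituted carbon at nitrogen path lie too close to name a winner.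

Now turn to the transition states themselves. Looking along the reaction coordinate, the transition state is early in both paths. Within the nitrogen route, the two new bonds can be set against each other, and N9-C3 and O5-C8 are about equally far along at the transition state of the substituted carbon at nitrogen path.

The two ring products hold the same atoms, with C3 and C8 trading places relative to O5 and N9. For the whole reaction, the reaction energy in electronic energy between the separate, relaxed molecules of the two sides at ωB97M-V/def2-TZVP//B3LYP-D3(BJ)/def2-SVP in the gas phase on the substituted carbon at nitrogen path, -46.6 kcal/mol, and that on the substituted carbon at oxygen path, -47.2 kcal/mol, are about the same.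

A last pair of numbers lets you see how far the gap hangs on the method. The barrier in electronic energy above the separated molecules at B3LYP-D3(BJ)/def2-SVP in the gas phase on the substituted carbon at nitrogen path, 23.2 kcal/mol, and that on the substituted carbon at oxygen path, 22.9 kcal/mol, are about the same.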